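`C#C[CH2:1][NH:7][CH:2]=[O:4]`

The ring in which the bonds change has four atoms at the saddle point, C1, N7, C2 and O4, and they belong to the reaction `C#C[CH2:1][NH:7][CH:2]=[O:4]>>[H]/[N:7]=[CH:2]/[O:4][CH2:1]C#C`. In this step, as in every member of its class, a carbon-oxygen bond forms, a carbon-nitrogen bond breaks, a carbon-nitrogen single bond becomes a double bond and a carbon-oxygen double bond becomes a single bond; the members are steps that start from one molecule, all from two public data sets and recomputed here. Of a structure only the changing bonds, and which of them have an atom in common, decide on membership; 10 non-hydrogen atoms is the largest member's size. The reactant `C#C[CH2:1][NH:7][CH:2]=[O:4]` is a formamide with a propargyl group on nitrogen. N7 bears one hydrogen and has two single bonds to carbon: one to C1, the other to C2. C1 is a methylene carbon whose remaining bond runs to the terminal alkyne. C2 is the formyl carbon: it bears one hydrogen, and its double bond goes to O4, which has no other bond. N7-C1 breaks, O4-C1 forms in the same step, C2-N7 rises to a double bond, and O4-C2 drops to a single bond. The product `[H]/[N:7]=[CH:2]/[O:4][CH2:1]C#C` holds the propargyl group on O4, and O4 now links C1 to C2. N7 bears its hydrogen and a double bond to C2, with that hydrogen drawn trans to O4 across the new double bond. One level throughout, B3LYP-D3(BJ)/def2-SVP, gas phase, geometries and harmonic frequencies included; in this class one molecule passes through the saddle point; each barrier is taken from the minimum at the reactant end of the path. The energy that vibrations keep at absolute zero, the zero-point energy, differs between starting point and saddle point: that difference is added to the electronic barrier. -2.8 kcal/mol: that is the correction of this step, whose barrier is 68.8 kcal/mol in electronic energy and 66.0 kcal/mol with zero-point energy. Counted over 111 of the class's steps, the correction has a median of -2.5 kcal/mol; the middle four fifths reach from -2.8 kcal/mol to -1.6 kcal/mol; the step told here lies at the lower end of that range. A margin of 0.9 kcal/mol around the electronic barrier less 2.5 kcal/mol took in at least four in five of these steps: keep it for a further step. The rule's answer for this step is 66.3 kcal/mol, the calculated barrier 66.0 kcal/mol; they part by 0.3 kcal/mol: inside the margin.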